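What could the forecaster see? Only the drawn structures, the list of bonds that change, and the level and medium. No number of the calculation. I start from the same place.

The reactant is `C[NH:5][C@@H:6](C)[CH2:8][O:7]O`. The product is `C[NH:5][CH2:8][C@@H:6](C)[O:7]O`. N5 sits on C6, and O7 sits on C8. C6 and C8 are neighbours. In the product the two groups have swapped carbons. C8-N5 forms and C6-O7 forms. C8-O7 breaks and C6-N5 breaks. The reacting atoms are N5, C6, C8 and O7, a ring of four atoms at the transition state.

Now the forecast. The forecaster pictured a single exchange in which both migrating atoms would bridge the same two carbons at once. It reasoned that no separation of charge would help, and that two sigma bonds would be weakened at once. The barrier should therefore be very high, in the forecaster's view. The forecaster thought that the lone pair on nitrogen could give some bridging ability, and that the oxygen could bridge weakly too. That should take a little off the cost, it reasoned. The forecaster judged that neither arrangement of the two groups would be markedly better, so it expected an exchange with little change in energy. From that it expected a transition state midway, with each forming bond about midway made. Both forming bonds should sit beyond normal bonding distance, and the forecaster expected the bond to nitrogen to be slightly the longer of the two.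

Now the calculation, geometry before energy. I take the nitrogen bond. The optimised saddle point has a C8-N5 distance of 1.57 Å at the transition state. On that length, the forecast of 2.15 Å for C8-N5 came out 0.58 Å too long. Next the oxygen bond. I find a C6-O7 distance of 2.40 Å. The forecast of 2.08 Å for C6-O7 came out 0.32 Å too short.

What about the two breaking bonds? The same structure shows a C8-O7 distance of 2.32 Å and a C6-N5 distance of 1.68 Å. I also note a single imaginary frequency of 564i cm-1.

How high is the climb? A convention comes in here: unless something else is named, an energy here is an electronic energy at M06-2X/def2-TZVP on geometries from B3LYP-D3(BJ)/def2-SVP in the gas phase, and a barrier is counted from the minimum at the reactant end of the path. The computed path has a barrier in electronic energy above the minimum at the reactant end of the path at M06-2X/def2-TZVP//B3LYP-D3(BJ)/def2-SVP in the gas phase that comes to 74.7 kcal/mol. For this height, the blind forecast of 52.0 kcal/mol for the barrier in electronic energy above the minimum at the reactant end of the path at M06-2X/def2-TZVP//B3LYP-D3(BJ)/def2-SVP in the gas phase came out 22.7 kcal/mol too low. Between the two ends, I read a -1.7 kcal/mol reaction energy in electronic energy between the minima at the two ends of the path at M06-2X/def2-TZVP//B3LYP-D3(BJ)/def2-SVP in the gas phase.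

How far has each bond come at the top? One note on terms: bond orders are Wiberg bond orders in the IAO basis and charges are IAO charges, at B3LYP-D3(BJ)/def2-SVP. For the forming pair, C8-N5 has made 77% of its change in bond order at the transition state, and C6-O7 has made 10% of its change in bond order. Against the forecast that each would be about midway made, C8-N5 lies past midway and C6-O7 falls short of it. For the breaking pair, C8-O7 has made 91% of its change in bond order, and C6-N5 has made 33% of its change in bond order. Over the whole set, on average the four forming and breaking bonds stand at 52% of their change in bond order. Where on the path does that put the saddle point? The blind forecast that the transition state would be central holds: this is a central transition state.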